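`C/[N:9]=[N+:5](\C)[N-:1]C(=O)C(F)(F)F.FC(F)(F)[C:7]#[CH:3]>>C[N:9]1[N:5](C)[N:1](C(=O)C(F)(F)F)[CH:3]=[C:7]1C(F)(F)F`

`COC(=O)[N-:1]/[N+:5](C)=[N:9]/C.FC(F)(F)[C:7]#[CH:3]>>COC(=O)[N:1]1[N:5](C)[N:9](C)[C:7](C(F)(F)F)=[CH:3]1`

The two reactions shown share their class: either one, taken from left to right as drawn, is a 1,3-dipolar cycloaddition of an azimine to an alkyne.

The trifluoroacetyl member and the methoxycarbonyl member have the same alkyne on their left-hand sides, with a trifluoromethyl group on C7 and a hydrogen on C3. Both also have the same azimine chain of N9, N5 and N1, in which N9 and N5 each carry a methyl group, N9-N5 is drawn as a double bond, N5 bears a positive formal charge and N1 a negative one. In each reaction two molecules stand on the left-hand side and one on the right-hand side, and that one holds a ring of five atoms: N1, N5, N9, C7 and C3. The right-hand side has two bonds that the left-hand side lacks. N9-C7 joins the carbon bearing the trifluoromethyl group to the methylated end of the chain, and N1-C3 joins the carbon bearing hydrogen to the other end. No bond between these atoms is gone outright in the drawing: N9-N5 drops to a single bond, and C7-C3, a triple bond on the left-hand side, is a double bond on the right-hand side. The formal charges on N5 and N1 are absent on the right-hand side. The one group that changes is the group on N1: a trifluoroacetyl group in the trifluoroacetyl member, a methoxycarbonyl group in the methoxycarbonyl member. On both sides of each reaction its carbonyl carbon is bonded directly to N1, an atom whose bonds change. That carbonyl carbon, next to N1, carries a trifluoromethyl group in the trifluoroacetyl member and a methoxy group in the methoxycarbonyl member.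

Two reaction energies within 1.0 kcal/mol of each other are too close to call; otherwise the more negative one is named as the lower; gas phase and electronic energy are common to the four reaction energies; either member's reaction energy is a difference between the separate, relaxed molecules of the two sides: right-hand side less left-hand side; at neither level is a structure relaxed again: reactants and products stand as optimised at B3LYP-D3(BJ)/def2-SVP.

The reaction energies at M06-2X/def2-TZVP are -63.0 kcal/mol (the trifluoroacetyl member) and -67.3 kcal/mol (the methoxycarbonyl member); the methoxycarbonyl member's reaction energy is the lower of the two, by 4.3 kcal/mol.

At ωB97M-V/def2-TZVP the trifluoroacetyl member shows a reaction energy of -65.2 kcal/mol, the methoxycarbonyl member one of -68.9 kcal/mol: a difference of 3.7 kcal/mol, and the methoxycarbonyl member lies lower.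

The difference, the methoxycarbonyl member's reaction energy less the trifluoroacetyl member's, is what a formal exchange would cost or give: the methoxycarbonyl member's reaction forwards together with the trifluoroacetyl member's backwards.

On going from M06-2X/def2-TZVP to ωB97M-V/def2-TZVP the reaction energy of the trifluoroacetyl member shifts by -2.2 kcal/mol, the one of the methoxycarbonyl member by -1.6 kcal/mol: the difference goes from -4.3 kcal/mol to -3.7 kcal/mol, a change of 0.6 kcal/mol.

Within the class (590 counted pairs from 390 reactions), the median shift of a reaction energy is 2.8 kcal/mol in size, the median change of a difference 0.3 kcal/mol; eight in ten differences change by 0.7 kcal/mol or less; ranking is possible at M06-2X/def2-TZVP for 488 pairs: at ωB97M-V/def2-TZVP the ranking comes out the same in 459, opposite in none, too close to call in 29; this pair is one of the pairs counted for the class.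

Looking ahead to the next pair of this class, take the difference at ωB97M-V/def2-TZVP to be its value at M06-2X/def2-TZVP: within 0.7 kcal/mol of that value eight times out of ten; the ranking is kept in 459 of 488 ranked pairs; one reaction energy alone shifts by 2.8 kcal/mol in the median, at least double the 0.3 kcal/mol of a difference; the 0.7 kcal/mol reflects how the differences scatter, not how accurate either level is.

In this pair the difference changes by 0.6 kcal/mol, within the rule's 0.7 kcal/mol; at M06-2X/def2-TZVP as at ωB97M-V/def2-TZVP, the lower reaction energy belongs to the methoxycarbonyl member.

How often such an estimate holds was counted on some computed cases of the class; for further cases it may hold less often.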